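Can you walk me through this step: what barrier does it have in two kinds of calculation, where does it stand among steps like it, and what do I allow for on a next one?

Start with the drawing, which puts an isocyano group on a carbon that also bears an imine and an acetylamino group: `[H]/N=[C:5](/NC(C)=O)[N+:7]#[C-:9]>>[H]/N=[C:5](/NC(C)=O)[C:9]#[N:7]`. A carbon-carbon bond forms and a carbon-nitrogen bond breaks: this step and the other members of its class, steps that start from one molecule, taken from a public data set and computed anew, share this pattern of bonds. Membership goes by the changing bonds and by which of them share an atom, not by what else the molecule bears; the largest member has 10 non-hydrogen atoms.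

Now take the reacting atoms in turn. C5 carries a double bond to the imine nitrogen, a single bond to the amide nitrogen, which in turn bears a hydrogen and an acetyl group, and a single bond to N7. N7 carries the formal positive charge and is joined by a triple bond to C9. C9 carries the formal negative charge and is the terminal atom of the isocyano group, with no further atom on it. In the step, C5-C9 forms and C5-N7 breaks, and the two-atom unit ends up bound to C5 through its other end. At the saddle point, the reacting atoms C5, N7 and C9 form a ring of three atoms. New in the product is the bond from C5 to C9: C9 now stands between C5 and N7, N7 is the terminal atom of a cyano group, and the formal charges are gone.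

Electronic energies in the gas phase, barriers from the minimum at the reactant end of the path; both levels on geometries from B3LYP-D3(BJ)/def2-SVP. At B3LYP-D3(BJ)/def2-SVP this step's barrier is 37.7 kcal/mol, at ωB97M-V/def2-TZVP 32.8 kcal/mol: a move by -4.9 kcal/mol. Among the 155 steps of its class computed alike the median move is +0.3 kcal/mol; between -5.1 kcal/mol and +6.3 kcal/mol lie eight of ten: this step lies inside that span. In the median the class hardly moves, by +0.3 kcal/mol: what matters is the allowance; what carries over to a next step computed alike is the barrier at B3LYP-D3(BJ)/def2-SVP plus the class's median, with an allowance of 6.0 kcal/mol, as an estimate of the barrier at ωB97M-V/def2-TZVP: eight of ten or more of the counted steps lay inside. If nothing is added, this step's barrier at B3LYP-D3(BJ)/def2-SVP is 4.9 kcal/mol off the one at ωB97M-V/def2-TZVP; the sum with the median, 38.0 kcal/mol, is 5.2 kcal/mol off, within the allowance; on this step the median added makes the miss larger, not smaller. The 155 steps counted include this step.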